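Start with what sits on the reacting atoms. The three-atom partner `[CH:1]#[N+:2][CH2-:7]` is a chain in which the central nitrogen N2 carries the formal positive charge, C1 is a carbon with a single hydrogen, and C7 is a methylene end that carries the formal negative charge. Apart from hydrogen there is nothing on either terminus. The other partner, `COC[C:9]#[C:4]C`, is an internal alkyne with two different ends. C4 bears a methyl group. C9 bears a methylene group that leads on to a methoxy group, so the ether oxygen is one carbon removed from the triple bond.

The product `COC[C:9]1=[C:4](C)[CH2:7][N:2]=[CH:1]1` is a five-membered ring. Reading the labels round it, C1 is now joined to C9 and C7 is now joined to C4. C1-C9 forms and C7-C4 forms, and these are the two new bonds of the step. As drawn, C9-C4 drops to a double bond inside the ring, and N2-C7 is a single bond in the product, while C1 and N2 share a double bond. The methyl group stays on C4 next to the ring methylene C7, and the methoxymethyl arm stays on C9 next to C1.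

That leaves a handful of open questions. Does the ring close in one go or through an intermediate? Where along the bond changes does the top of the hill lie? How high is it? Does either of the two new bonds have a lead at that point?

Two conventions are needed to follow the path: bond orders are Wiberg bond orders in the IAO basis and charges are IAO charges, and what follows is electronic energy at B3LYP-D3(BJ)/def2-SVP in the gas phase wherever nothing else is named, with each barrier counted from the complex of the two partners.

As to the shape of the route, the path runs in one stage. The thing to look at near the top is the pair of gaps between the partners' ends, the one at the methyl-bearing carbon and the one at the carbon with the ether arm. 25% into the stretch of the path in which the bonds change, the electronic energy at B3LYP-D3(BJ)/def2-SVP in the gas phase stands at 10.8 kcal/mol above the complex of the two partners; C1-C9 is 2.46 Å long (bond order 0.20), C7-C4 is 2.45 Å long (0.21). On the location of the saddle point, the transition state comes at 26% of the stretch of the path in which the bonds change, and judged by how far the bond changes have come, the transition state is early. As for the two contacts against each other, at the transition state, C7-C4 and C1-C9 are about equally far along.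

The height of the hill comes out as a 10.8 kcal/mol barrier in electronic energy above the complex of the two partners at B3LYP-D3(BJ)/def2-SVP in the gas phase. A second functional on the same geometries yields a 12.3 kcal/mol barrier in electronic energy above the complex of the two partners at ωB97M-V/def2-TZVP//B3LYP-D3(BJ)/def2-SVP in the gas phase.

Beyond the top, each new bond has a midpoint of its own. C7-C4 is half changed at 47% of the stretch of the path in which the bonds change, and C1-C9 is half changed at 53% of that stretch.

The last place to stop is on the product side, where the same two distances and the energy are again worth reading. 73% into the stretch of the path in which the bonds change, the electronic energy at B3LYP-D3(BJ)/def2-SVP in the gas phase stands at 31.0 kcal/mol below the complex of the two partners; C1-C9 is 1.92 Å long (bond order 0.80), C7-C4 is 1.85 Å long (0.83).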